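Let us put the step on the board: `[cH:8]1[cH:2][n:7][n:10][cH:9][n:4]1.CO/[CH:1]=[CH:11]/C=O>>CO[C@@H:1]1[C@@H:2]2[CH:8]=[N:4][C@@H:9]([N:10]=[N:7]2)[C@H:11]1C=O`. Two bonds have to be made, C2-C1 and C9-C11, and they tie the six-membered ring of `[cH:8]1[cH:2][n:7][n:10][cH:9][n:4]1` to the two alkene carbons of `CO/[CH:1]=[CH:11]/C=O`. No bond of the drawing breaks outright. The remaining changes are changes of order: C1-C11 drops to a single bond, N7-N10 rises to a double bond, and C8-N4 rises to a double bond. In the product, C2 and C9 are bridgeheads joined by three two-atom bridges: C8 and N4, N7 and N10, C1 and C11. C1 carries the methoxy group and C11 the carbonyl group.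

The step drawn here, read from left to right, is a Diels-Alder reaction of an azine with an alkene or allene.

We work with one set of structures: the saddle point and the minima on both sides are optimised at B3LYP-D3(BJ)/def2-SVP in gas phase, and each other level on our board is a single point on those structures. At the saddle point, the carbonyl group on C11 is s-trans. Three questions stand open. How high is the barrier at the geometry's own level? What does each other level give for the barrier and for the reaction energy? How large is each shift against the geometry's own level?

What follows is electronic energy at B3LYP-D3(BJ)/def2-SVP in the gas phase, with each barrier counted from the separated molecules, wherever nothing else is named. Our starting value is a 23.3 kcal/mol barrier at B3LYP-D3(BJ)/def2-SVP in the gas phase, in electronic energy, above the separated molecules. The reaction itself comes out with a -3.5 kcal/mol reaction energy at B3LYP-D3(BJ)/def2-SVP in the gas phase, in electronic energy, between the separate, relaxed molecules of the two sides.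

We turn to the level whose name differs from the geometry's own in the basis set alone, B3LYP-D3(BJ)/6-31G(d). It gives a 22.7 kcal/mol barrier at B3LYP-D3(BJ)/6-31G(d)//B3LYP-D3(BJ)/def2-SVP in the gas phase, in electronic energy, above the separated molecules. Beside it we write a -4.3 kcal/mol reaction energy at B3LYP-D3(BJ)/6-31G(d)//B3LYP-D3(BJ)/def2-SVP in the gas phase, in electronic energy, between the separate, relaxed molecules of the two sides. With B3LYP-D3(BJ)/def2-SVP as the reference, B3LYP-D3(BJ)/6-31G(d)//B3LYP-D3(BJ)/def2-SVP moves the barrier, counted from the separated molecules, by no more than 0.6 kcal/mol, in electronic energy in the gas phase: the two values count as about the same.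

Next comes ωB97X-D/def2-SVP, a different functional on the basis set of the geometry's own level. For the barrier we write down a 24.7 kcal/mol barrier at ωB97X-D/def2-SVP//B3LYP-D3(BJ)/def2-SVP in the gas phase, in electronic energy, above the separated molecules. Its entry for the reaction is a -9.6 kcal/mol reaction energy at ωB97X-D/def2-SVP//B3LYP-D3(BJ)/def2-SVP in the gas phase, in electronic energy, between the separate, relaxed molecules of the two sides. With B3LYP-D3(BJ)/def2-SVP as the reference, ωB97X-D/def2-SVP//B3LYP-D3(BJ)/def2-SVP gives a barrier, counted from the separated molecules, that is 1.4 kcal/mol higher, in electronic energy in the gas phase.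

We keep that functional and change the basis set, which brings us to ωB97X-D/def2-TZVP. Here we note a 28.7 kcal/mol barrier at ωB97X-D/def2-TZVP//B3LYP-D3(BJ)/def2-SVP in the gas phase, in electronic energy, above the separated molecules. Under it goes a -4.4 kcal/mol reaction energy at ωB97X-D/def2-TZVP//B3LYP-D3(BJ)/def2-SVP in the gas phase, in electronic energy, between the separate, relaxed molecules of the two sides. With B3LYP-D3(BJ)/def2-SVP as the reference, ωB97X-D/def2-TZVP//B3LYP-D3(BJ)/def2-SVP gives a barrier, counted from the separated molecules, that is 5.4 kcal/mol higher, in electronic energy in the gas phase.

One functional remains, on that same basis set: ωB97M-V/def2-TZVP. The calculation here comes to a 26.0 kcal/mol barrier at ωB97M-V/def2-TZVP//B3LYP-D3(BJ)/def2-SVP in the gas phase, in electronic energy, above the separated molecules. Next to it we put a -9.0 kcal/mol reaction energy at ωB97M-V/def2-TZVP//B3LYP-D3(BJ)/def2-SVP in the gas phase, in electronic energy, between the separate, relaxed molecules of the two sides. With B3LYP-D3(BJ)/def2-SVP as the reference, ωB97M-V/def2-TZVP//B3LYP-D3(BJ)/def2-SVP gives a barrier, counted from the separated molecules, that is 2.7 kcal/mol higher, in electronic energy in the gas phase.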